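Start from the drawings. The diene `Cl/[CH:7]=[CH:3]\[CH:4]=[CH2:5]` has a chlorine on C7 and a plain methylene end at C5. The inner carbons C3 and C4 bear only hydrogen. The dienophile `N#C/[CH:1]=[CH:9]/Cl` has the cyano group on C1 and a chlorine on C9, on opposite sides of the double bond.

The fork is about which end meets which. On the two ortho paths the new bonds are C5-C9 and C7-C1, so the cyano carbon ends up next to the chlorine-bearing C7. On the two meta paths the new bonds are C5-C1 and C7-C9, so the two chlorine-bearing carbons end up as neighbours in the product ring. Each pairing comes in an endo and an exo version, which gives four paths. In all four the reacting atoms form a ring of six atoms at the transition state, and the product is a cyclohexene. As an example, the endo ortho path written out is `Cl/[CH:7]=[CH:3]\[CH:4]=[CH2:5].N#C/[CH:1]=[CH:9]/Cl>>N#C[C@@H:1]1[C@@H:7](Cl)[CH:3]=[CH:4][CH2:5][C@H:9]1Cl`.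

Now the guess from the structures alone. The forecaster reasoned that the cyano group would leave C9 as the dienophile carbon most ready to bond. It thought that the chlorine on C7 would push electron density toward C5. Pairing C5 with C9 should then be the good electronic match, and both ortho barriers were expected to lie below both meta barriers. The forecaster argued that the meta pairing would also bring the two chlorines onto adjacent carbons. Within each pairing the forecaster expected that endo would come below exo. It pictured the exo meta arrangement as the one with the highest barrier of the four.

Convention for my energies: barriers are counted from the separated molecules; unless something else is named they are given in electronic energy, in the gas phase, at ωB97M-V/def2-TZVP//B3LYP-D3(BJ)/def2-SVP. On the ranking, the blind forecast that the barriers would rise in the order the endo ortho path, the exo ortho path, the endo meta path and the exo meta path does not hold: in rising order of the barrier in electronic energy above the separated molecules at ωB97M-V/def2-TZVP//B3LYP-D3(BJ)/def2-SVP in the gas phase: the exo meta path, 25.6 kcal/mol, and the endo ortho path, 26.3 kcal/mol, about the same; the exo ortho path, 28.5 kcal/mol, and the endo meta path, 28.7 kcal/mol, about the same.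

Now the gaps, pair by pair. To begin, the barrier in electronic energy above the separated molecules at ωB97M-V/def2-TZVP//B3LYP-D3(BJ)/def2-SVP in the gas phase of the endo ortho path and that of the exo meta path lie 0.7 kcal/mol apart, which counts as about the same. I note for later that the exo meta path and the endo ortho path lie too close to name a winner. Next pair: the barrier in electronic energy above the separated molecules at ωB97M-V/def2-TZVP//B3LYP-D3(BJ)/def2-SVP in the gas phase of the exo ortho path lies 2.9 kcal/mol above that of the exo meta path. Then the two meta paths: the barrier in electronic energy above the separated molecules at ωB97M-V/def2-TZVP//B3LYP-D3(BJ)/def2-SVP in the gas phase of the endo meta path lies 3.1 kcal/mol above that of the exo meta path.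

Next question: what do the four transition states look like? One definition is needed here: by bond order is meant the Wiberg bond order in the IAO basis, at B3LYP-D3(BJ)/def2-SVP. A common feature is that the transition state is early in all four paths.

Endo ortho: C7-C1 at the transition state of the endo ortho path, 2.33 Å, is longer than C5-C9, 2.17 Å. In bond-order terms C5-C9 has made 40% of its change in bond order at the transition state of the endo ortho path, and C7-C1 has made 32% of its change in bond order.

Exo ortho: C7-C1 at the transition state of the exo ortho path, 2.51 Å, is longer than C5-C9, 2.07 Å. Here C5-C9 is further along than C7-C1 at the transition state of the exo ortho path; in figures, C5-C9 has made 46% of its change in bond order at the transition state of the exo ortho path, while C7-C1 has made 28% of its change in bond order.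

Exo meta: C5-C1 at the transition state of the exo meta path, 2.38 Å, is longer than C7-C9, 2.16 Å. The progress figures are that C5-C1 has made 31% of its change in bond order at the transition state of the exo meta path and C7-C9 has made 40% of its change in bond order.

Endo meta: the optimised structure has 2.26 Å for C5-C1 and 2.29 Å for C7-C9 at the transition state of the endo meta path. On progress, at the transition state of the endo meta path, C7-C9 and C5-C1 are about equally far along.

Do the product sides tell the paths apart? For the four diastereomeric and regioisomeric cyclohexenes the calculation finds, in rising order of the reaction energy in electronic energy between the separate, relaxed molecules of the two sides at ωB97M-V/def2-TZVP//B3LYP-D3(BJ)/def2-SVP in the gas phase: the endo meta path, -46.5 kcal/mol, and the exo ortho path, -46.5 kcal/mol, and the endo ortho path, -46.4 kcal/mol, and the exo meta path, -46.1 kcal/mol, about the same.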